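`C[CH:5]=[C:9]=O.[N-:8]=[N+:2]=[O:1]`

Student: How high is the barrier when these two molecules close a ring, and what does the transition state look like?

The forecaster reasoned from the drawn structures that a linear dipole of three atoms would add across the carbon-carbon double bond of the cumulated partner. It reasoned that the bond between the two nitrogens should be very strong, so that bending the dipole toward the ring geometry would cost a great deal of energy. That cost, the forecaster thought, should push the barrier above those of more willing dipoles. The forecaster argued that the other partner would help somewhat. It pictured C9 as the electrophilic carbon, drained by the carbonyl oxygen next to it, and it pictured C5 as the nucleophilic end. The methyl group on C5 was expected to donate weakly and to improve the match with the empty orbital of the dipole at N8. The forecaster judged that the reach of O1 toward C9 would be the productive interaction, so it expected a short contact between these two atoms at the saddle point. The contact between C5 and N8 was expected to stay long, since the forecaster thought N8 a weak electrophile. With one bond pictured as advanced and the other as only starting, the forecaster concluded that the transition state should sit in the middle of the path.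

Now to the structures and to what the calculation says of them. To fix the names, partner A is `[N-:8]=[N+:2]=[O:1]`, which bears O1, N2 and N8, and partner B is `C[CH:5]=[C:9]=O`, which bears C5 and C9. The whole change reads `C[CH:5]=[C:9]=O.[N-:8]=[N+:2]=[O:1]>>C[CH:5]1[N:8]=[N:2][O:1][C:9]1=O`. Two new bonds are drawn in the product `C[CH:5]1[N:8]=[N:2][O:1][C:9]1=O`. C5-N8 forms, and C9-O1 forms. The reacting atoms make a ring of five atoms at the transition state, and the carbonyl oxygen on C9 stays outside that ring.

Start with the geometry of the saddle point. On the nitrogen side, the optimised structure has C5-N8 at 2.02 Å at the transition state. On this distance, the forecast of 2.25 Å for C5-N8 was 0.23 Å too long. For reference, the finished ring has C5-N8 at 1.46 Å at the product end of the path. On the oxygen side, the same saddle point shows C9-O1 at 2.23 Å at the transition state. The forecast of 1.95 Å for C9-O1 was 0.28 Å too short. In the finished ring one finds C9-O1 at 1.36 Å at the product end of the path.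

The next question is how the electrons are shared at that point. A word on definitions is needed here: the charges are IAO charges and the bond orders are of Wiberg's kind, in the IAO basis, at B3LYP-D3(BJ)/def2-SVP. For the two new bonds, the bond order of C9-O1 at the transition state, 0.21, is smaller than that of C5-N8, 0.43. Within the two partners, the calculation finds N2-N8 with a bond order of 2.07 at the transition state, C5-C9 with a bond order of 1.39 and O1-N2 with a bond order of 1.39. The orbital energies of the separate partners can be set beside this: the gap from the HOMO of partner B to the LUMO of partner A at B3LYP-D3(BJ)/def2-SVP, 5.7 eV, is smaller than the gap from the HOMO of partner A to the LUMO of partner B at B3LYP-D3(BJ)/def2-SVP, 8.4 eV. As to the course of the path, the path runs in one stage, and the saddle point carries a single imaginary frequency of 466i cm-1.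

Then comes the energy you asked about. The convention is this: energies are given in electronic energy at ωB97M-V/def2-TZVP//B3LYP-D3(BJ)/def2-SVP in the gas phase, unless something else is named, and a barrier is counted from the separated molecules. Computed in that way, the step has a 32.1 kcal/mol barrier in electronic energy above the separated molecules at ωB97M-V/def2-TZVP//B3LYP-D3(BJ)/def2-SVP in the gas phase. Against that number, the blind forecast of 27.0 kcal/mol for the barrier in electronic energy above the separated molecules at ωB97M-V/def2-TZVP//B3LYP-D3(BJ)/def2-SVP in the gas phase was 5.1 kcal/mol too low.

What remains is where on the path the saddle point stands. Bond by bond, C5-N8 has covered 44% of the way to its product bond order at the transition state, and C9-O1 has covered 19% of the way to its product bond order. Over both bonds, the two forming bonds have made 32% of their change in bond order on average. Regarding the position, the blind forecast that the transition state would be central does not hold: this is an early transition state.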